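A benzene ring fused to an imidazole ring forms the benzimidazole core of this molecule, `Fc1ccc(C[n:1]2[c:9](nc3ccccc23)[N:5]2[CH2:7][CH2:3][CH:6]([CH2:2][CH2:4]2)[n:8]2cncc2)cc1`. Its ring nitrogen N1 carries a methylene bridge to a para-fluorophenyl ring, and its carbon C9, between the ring nitrogens, is bonded to N5 of a piperidine. On the far side of the piperidine, C6 holds a second imidazole ring through that ring's nitrogen N8. The step is a piperidine ring leaving its chair. The atoms that fold are those of the ring C4-C2-C6-C3-C7-N5, while the benzimidazole and the second imidazole ride along on their bonds to it. A neural network potential named OrbMol v2 supplied both geometries and energies. Within the piperidine, only N5 and C6 carry substituents: the benzimidazole through C9-N5 and the imidazole through C6-N8. C4 and C7 flank N5, C2 and C3 flank C6, and these methylene carbons carry hydrogen alone. The fluorine sits on the phenyl ring opposite the methylene bridge, far from the folding ring. The drawing leaves the shape open. Which way does each substituent point at the start? In the chair, N8 on C6 is equatorial and C9 on N5 is axial. Is this chair the lower chair of the ring? Whether this chair is the lower of the two was not computed. What shape does the ring reach? A chair stands at the start and a boat-like form at the end. How deep is the pucker along the way? The total pucker of the ring goes from 0.56 Å in the chair to 0.58 Å at the top of the barrier and to 0.73 Å in the boat-like form. Does N5 stay pyramidal throughout? In the chair the angle sum at N5 is about 340°, at the top of the barrier 343°, in the boat-like form about 345°. How far does the C9-N5 link turn out of the plane of the benzimidazole? The departure from flat about C9-N5 is about 60° at the top of the barrier. The potential approximates ωB97M-V in def2-TZVPD. With the shapes in place, the energies of the same path follow. Numbers mean gas-phase electronic energy, measured from the starting form, unless said otherwise. The step carries a 9.6 kcal/mol barrier in electronic energy and a barrier of 10.4 kcal/mol in free energy at 298 K, low modes after Grimme. The path was followed from one initial conformer. The step ends 6.4 kcal/mol above its start in electronic energy. The free energy of the step at 298 K comes to 6.8 kcal/mol. That leaves 3.2 kcal/mol in electronic energy for the reverse step. The opposite chair lies beyond this step and was left out.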